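`CO[N:4]=[CH2:9].C[O:2][CH2:1]C`

What happens when the carbon-oxygen bond of an ether is carried across a carbon-nitrogen double bond, and how high does the path go?

Begin with the ring of four atoms in which the bonds change: C1, O2, C9 and N4. The reaction as drawn is `CO[N:4]=[CH2:9].C[O:2][CH2:1]C>>CO[N:4]([CH2:9][O:2]C)[CH2:1]C`. Take the two partners one at a time. In `CO[N:4]=[CH2:9]`, N4 carries a methoxy group and is joined to the methylene end C9 by a double bond. In `C[O:2][CH2:1]C`, O2 stands between a methyl group and C1, the methylene carbon of an ethyl group. Now read the product `CO[N:4]([CH2:9][O:2]C)[CH2:1]C`: N4 carries the ethyl group through C1, keeps its methoxy group and holds C9, and C9 now carries O2 with its methyl group.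

So the ethyl group has moved from O2 to N4, and O2 has moved onto C9. Two bonds form, C1-N4 and O2-C9. One bond breaks, C1-O2. And C9-N4 drops to a single bond. All four of these bonds lie along the edges of the ring: C1 to O2, O2 to C9, C9 to N4, and N4 back to C1. Every other bond in the drawing stays as it is.

To walk the path we need two conventions. The level is B3LYP-D3(BJ)/def2-SVP in the gas phase and the energies are given in electronic energy, unless something else is named; a barrier is counted from the complex of the two partners. Likewise, charges are IAO charges and bond orders are Wiberg bond orders in the IAO basis.

Keep your eye on C1-N4, O2-C9 and C1-O2 as we walk from the reactant end towards the product end. The stretch of the path in which these bonds change is our ruler, and its middle is a good place to stop. 50% into the stretch of the path in which the bonds change, the electronic energy at B3LYP-D3(BJ)/def2-SVP in the gas phase stands at 72.4 kcal/mol above the complex of the two partners; C1-N4 is 2.42 Å long (bond order 0.29), O2-C9 is 1.56 Å long (0.69), C1-O2 is 1.99 Å long (0.45).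

Where does the transition state lie? The transition state lies at 54% of the stretch of the path in which the bonds change. How far have the bonds changed there, judged by bond order? The three forming and breaking bonds have made 58% of their change in bond order at the transition state, on average: by that measure (under 40% early, over 60% late) it is central; where it lies on the way, in per cent of the stretch, is another measure.

How high does the path go? The calculation gives a barrier of 72.8 kcal/mol in electronic energy above the complex of the two partners at B3LYP-D3(BJ)/def2-SVP in the gas phase. Beside it stands a barrier of 77.4 kcal/mol in electronic energy above the complex of the two partners at ωB97M-V/def2-TZVP//B3LYP-D3(BJ)/def2-SVP in the gas phase. Along the path the bonds change in one stage.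

Now go on to C1-N4, the bond that joins the ethyl group to nitrogen, and to C1-O2, the bond that breaks. 98% into the stretch of the path in which the bonds change, the electronic energy at B3LYP-D3(BJ)/def2-SVP in the gas phase stands at 29.6 kcal/mol above the complex of the two partners; C1-N4 is 1.88 Å long (bond order 0.85), O2-C9 is 1.40 Å long (0.96), C1-O2 is 2.43 Å long (0.03). Note that the point at 98% of that stretch is not the path's end: its energy stands 40.3 kcal/mol above the minimum at the product end of the path. The reaction has a -10.7 kcal/mol reaction energy in electronic energy between the minima at the two ends of the path at B3LYP-D3(BJ)/def2-SVP in the gas phase.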